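What sits on the ring of the reactant, `CO[C@H:9]1[C:4](=O)[CH:8]=[C:2]1c1ccc(C(C)=O)cc1`? The ring counts four atoms. A methoxy group and one hydrogen sit on the saturated carbon C9. Next to it stands C4, the ring carbonyl carbon, which is joined to C8. C8 bears one hydrogen and a double bond to C2. C2 is bonded to C9 as well and carries a benzene ring with an acetyl group in the para position.

What changes? The step as drawn is `CO[C@H:9]1[C:4](=O)[CH:8]=[C:2]1c1ccc(C(C)=O)cc1>>CO/[CH:9]=[C:2](/c1ccc(C(C)=O)cc1)[CH:8]=[C:4]=O`. As drawn, from left to right, this step is an electrocyclic ring opening of a cyclobutenone to a vinylketene. C4-C9 breaks. C2-C9 rises to a double bond, C8-C2 drops to a single bond, and C4-C8 rises to a double bond. C4 ends as the ketene carbon, and the benzene ring stays on C2.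

What should the structures lead one to anticipate? The forecaster mistakenly pictured the methoxy group on C9 rotating outward, whereas the drawn product, with the methoxy group cis to C8, requires inward rotation. From that mistaken picture, it reasoned that the oxygen lone pairs would feed into the breaking bond. The barrier should therefore lie below that of a bare cyclobutenone. The forecaster reasoned that opening the four-membered ring would be the main driving force. It expected the lost carbon-carbon sigma bond and the ketene to pull the other way. The forecaster thought the methoxy group and the acetyl-bearing aryl ring would pair in a push-pull fashion that stabilises the open product. The balance should tip downhill.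

How high is the saddle point? Energies are given in electronic energy at ωB97M-V/def2-TZVP//B3LYP-D3(BJ)/def2-SVP in the gas phase, unless something else is named, and a barrier is counted from the reactant at its lowest located minimum. The ring opening has a barrier of 37.3 kcal/mol in electronic energy above the reactant at its lowest located minimum at ωB97M-V/def2-TZVP//B3LYP-D3(BJ)/def2-SVP in the gas phase. The blind forecast of 26.0 kcal/mol for the barrier in electronic energy above the reactant at its lowest located minimum at ωB97M-V/def2-TZVP//B3LYP-D3(BJ)/def2-SVP in the gas phase lies 11.3 kcal/mol under the calculated value.

How does that figure move with the level? With the saddle point and the minima on both sides kept as optimised at B3LYP-D3(BJ)/def2-SVP, the barrier in electronic energy above the reactant at its lowest located minimum in the gas phase comes to 33.0 kcal/mol at B3LYP-D3(BJ)/def2-SVP, 31.8 kcal/mol at B3LYP-D3(BJ)/def2-TZVP, 36.1 kcal/mol at M06-2X/def2-TZVP, 37.4 kcal/mol at ωB97X-D/def2-TZVP and 37.3 kcal/mol at ωB97M-V/def2-TZVP. For the basis alone, going from B3LYP-D3(BJ)/def2-SVP to B3LYP-D3(BJ)/def2-TZVP//B3LYP-D3(BJ)/def2-SVP, in electronic energy in the gas phase, lowers the barrier, counted from the reactant at its lowest located minimum, by 1.2 kcal/mol. With a change of functional, going from B3LYP-D3(BJ)/def2-SVP to M06-2X/def2-TZVP//B3LYP-D3(BJ)/def2-SVP, in electronic energy in the gas phase, raises the barrier, counted from the reactant at its lowest located minimum, by 3.1 kcal/mol. Likewise, going from B3LYP-D3(BJ)/def2-SVP to ωB97X-D/def2-TZVP//B3LYP-D3(BJ)/def2-SVP, in electronic energy in the gas phase, raises the barrier, counted from the reactant at its lowest located minimum, by 4.4 kcal/mol.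

Where does the step lead? The path has a 3.2 kcal/mol reaction energy in electronic energy between the minima at the two ends of the path at ωB97M-V/def2-TZVP//B3LYP-D3(BJ)/def2-SVP in the gas phase. It also has a 1.1 kcal/mol reaction energy in electronic energy between the minima at the two ends of the path at B3LYP-D3(BJ)/def2-SVP in the gas phase. The two sides show a -1.9 kcal/mol reaction energy in electronic energy between the separate, relaxed molecules of the two sides at ωB97M-V/def2-TZVP//B3LYP-D3(BJ)/def2-SVP in the gas phase. The blind forecast of -5.0 kcal/mol for the reaction energy in electronic energy between the separate, relaxed molecules of the two sides at ωB97M-V/def2-TZVP//B3LYP-D3(BJ)/def2-SVP in the gas phase lies 3.1 kcal/mol under the calculated value.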